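Can you take me through this reaction, from the drawn structures to its barrier?

Gladly, and we will go slowly, starting from what the drawing tells us: `C=C/[CH:6]=[N+:7](/C)[CH2-:9].CC[C:1]#[CH:8]>>C=C[C@H:6]1[N:7](C)[CH2:9][C:1](CC)=[CH:8]1`. Look at the groups on the reacting atoms. C6 carries a vinyl group and one hydrogen, and it is double-bonded to N7. N7 bears the positive formal charge and a methyl group. C9 is a methylene end, bonded to N7, and it bears the negative formal charge. On the alkyne, C1 carries an ethyl group, C8 carries one hydrogen, and the two are joined by a triple bond.

The step drawn here, read from left to right, is a 1,3-dipolar cycloaddition of an azomethine ylide to an alkyne.

Now read off which bonds must change. C6, N7 and C9 make a chain of three atoms, and C1 and C8 supply two more. C6-C8 forms, and C9-C1 forms. C6-N7 drops to a single bond. C8-C1 is triple on the left of the arrow and double on the right. The product holds a five-membered ring. In that ring the vinyl group stands on C6, the methyl group on N7 and the ethyl group on C1, while C8 keeps its hydrogen. N7 and C9 carry no formal charge on the right of the arrow.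

With the drawing read, we can turn to the calculation, and two conventions apply from here on. Throughout, energies are given in electronic energy at B3LYP-D3(BJ)/def2-SVP in the gas phase, unless something else is named, and a barrier is counted from the complex of the two partners. Likewise, the charges are IAO charges and the bond orders are of Wiberg's kind, in the IAO basis.

The two new bonds are the ones to watch, so take the atom pairs C6 and C8, and C9 and C1. How long are C6-C8 and C9-C1 at a point on the climb? 26% into the stretch of the path in which the bonds change, the electronic energy at B3LYP-D3(BJ)/def2-SVP in the gas phase stands at 6.1 kcal/mol above the complex of the two partners; C6-C8 is 2.55 Å long (bond order 0.17), C9-C1 is 2.40 Å long (0.22).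

Where does the transition state lie? The transition state lies at 29% of the stretch of the path in which the bonds change.

How far have the bond changes come there? Judged by how far the bond changes have come at the transition state, 22% on average (under 40% early, over 60% late), the transition state is early; the per cent of the stretch says where it lies on the way, which is another measure.

How high is the barrier? The calculation gives a barrier in electronic energy above the complex of the two partners at B3LYP-D3(BJ)/def2-SVP in the gas phase that comes to 6.1 kcal/mol. Beside it stands a barrier in electronic energy above the complex of the two partners at ωB97M-V/def2-TZVP//B3LYP-D3(BJ)/def2-SVP in the gas phase that comes to 7.0 kcal/mol.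

One plain statement covers the shape of the route: the path runs in one stage.

Now return to the atom pairs C6 and C8, and C9 and C1. How long are C6-C8 and C9-C1 close to the far edge of the stretch? 99% into the stretch of the path in which the bonds change, the electronic energy at B3LYP-D3(BJ)/def2-SVP in the gas phase stands at 55.2 kcal/mol below the complex of the two partners; C6-C8 is 1.64 Å long (bond order 0.93), C9-C1 is 1.55 Å long (0.97).

Note that the point at 99% of that stretch is not the path's end: its energy stands 16.4 kcal/mol above the minimum at the product end of the path. The step as a whole has a -71.6 kcal/mol reaction energy in electronic energy between the minima at the two ends of the path at B3LYP-D3(BJ)/def2-SVP in the gas phase.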